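The groups at the reacting atoms can be read straight from the step as drawn, `COC(=O)C[C:5]1(CC(=O)OC)[N:2]=[N:9][CH2:7][S:4]1>>COC(=O)C[C-:5](CC(=O)OC)[S+:4]=[CH2:7].[N:2]#[N:9]`. C5 carries two identical arms, each a methylene group bearing a methyl ester group, and it is bonded to N2 and S4 in the ring. C7 is a methylene carbon between N9 and S4. N2 and N9 carry no substituents, and S4 has only its two ring partners.

The step drawn here, read from left to right, is a loss of dinitrogen from a 2,5-dihydro-1,3,4-thiadiazole to a reactive thiocarbonyl ylide, which goes on to a thiirane in the Barton-Kellogg olefination.

What is the molecule on the left? The reactant `COC(=O)C[C:5]1(CC(=O)OC)[N:2]=[N:9][CH2:7][S:4]1` is neutral and holds one five-membered ring. Going round it from C5, the atoms are N2, N9, C7 and S4, and the one double bond of the ring joins N2 to N9.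

What stands on the right? There are two molecules. The first, `[CH2:7]=[S+:4][C-:5](CC(=O)OC)CC(=O)OC`, is the open-chain thiocarbonyl ylide: C7 is a methylene end doubly bonded to S4, which has a formal positive charge and a single bond to C5. C5 has the formal negative charge and three bonds, one to S4 and one to each arm. The second, `[N:2]#[N:9]`, is dinitrogen, made up of N2 and N9.

Which bonds are gone? Two bonds break, C7-N9 and N2-C5, and the ring opens with them.

Which bonds are new? The drawing has no bond between atoms that were apart on the left. The new bonding lies between neighbours: C7-S4 rises to a double bond, and N9-N2 rises to a triple bond.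

By reaction energy is meant the difference between the separate, relaxed molecules of the two sides; the comparison is of electronic energies in the gas phase; the two levels differ in how the energy is computed, not in the structures: the geometries are those of B3LYP-D3(BJ)/def2-SVP.

For this step the calculation gives a reaction energy of 10.1 kcal/mol at B3LYP-D3(BJ)/def2-SVP and of 0.2 kcal/mol at B3LYP-D3(BJ)/def2-TZVP, a shift of -9.9 kcal/mol.

Among the 31 steps counted for this class, the shift has a median of -9.8 kcal/mol, eight of ten from -10.9 kcal/mol to -8.9 kcal/mol; among those counted, this step lies inside that span.

Given a further step of the class, take 9.8 kcal/mol off its reaction energy at B3LYP-D3(BJ)/def2-SVP to estimate the one at B3LYP-D3(BJ)/def2-TZVP; 1.1 kcal/mol is the margin, as far as that span reaches from the median; the margin is on the shift between the two levels alone, not on how accurate either level is.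

This step by the rule: 10.1 kcal/mol less 9.8 kcal/mol comes to 0.3 kcal/mol, against 0.2 kcal/mol at B3LYP-D3(BJ)/def2-TZVP, a gap of 0.1 kcal/mol, inside the margin.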